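Student: If a paper quotes one barrier for this ring losing carbon monoxide, how far does that number move when the level of theory is changed?

Tutor: Let us start from the structures. The reactant `[O:8]=[C:4]1[NH:3][CH:2]=[N:6][CH2:1]1` is a ring of five atoms. The carbonyl carbon C4 carries O8 and has two ring neighbours: the methylene carbon C1 and the nitrogen N3, which bears a hydrogen. On the other side of the ring, C2 carries one hydrogen, is drawn with a double bond to N6 and a single bond to N3, and N6 is joined to C1. The products are `[H]/[N:3]=[CH:2]/[N:6]=[CH2:1]` and `[O+:8]#[C-:4]`. To set C4 and O8 free as a molecule of their own, C4-C1 breaks and C4-N3 breaks. The four atoms that remain form an open chain. In it C1-N6 rises to a double bond, N6-C2 drops to a single bond, and C2-N3 rises to a double bond; in the departing carbon monoxide, C4-O8 rises to a triple bond. At the saddle point the reacting atoms form a ring of five atoms.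

Two ring bonds are given up in one step, and the chain is rewritten along its whole length. How high is the climb to that saddle point? And where do the products lie relative to the ring? Before any energy, the convention: barriers are counted from the minimum at the reactant end of the path; unless something else is named they are given in electronic energy, in the gas phase, at B3LYP-D3(BJ)/def2-SVP. The saddle point and the minima on both sides were optimised at that level, and each other level is a single point on those geometries.

For the geometry's own level the calculation gives a 60.1 kcal/mol barrier in electronic energy above the minimum at the reactant end of the path at B3LYP-D3(BJ)/def2-SVP in the gas phase. For the way from ring to fragments it gives a 44.2 kcal/mol reaction energy in electronic energy between the minima at the two ends of the path at B3LYP-D3(BJ)/def2-SVP in the gas phase.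

Now your question. What does the next level make of the same step? The calculation gives a 60.3 kcal/mol barrier in electronic energy above the minimum at the reactant end of the path at M06-2X/def2-TZVP//B3LYP-D3(BJ)/def2-SVP in the gas phase. As for the shift, going from B3LYP-D3(BJ)/def2-SVP to M06-2X/def2-TZVP//B3LYP-D3(BJ)/def2-SVP, in electronic energy in the gas phase, moves the barrier, counted from the minimum at the reactant end of the path, by 0.2 kcal/mol, which counts as about the same. The reaction energy comes out as a 38.6 kcal/mol reaction energy in electronic energy between the minima at the two ends of the path at M06-2X/def2-TZVP//B3LYP-D3(BJ)/def2-SVP in the gas phase.

And the third level? Here the calculation gives a 60.6 kcal/mol barrier in electronic energy above the minimum at the reactant end of the path at ωB97M-V/def2-TZVP//B3LYP-D3(BJ)/def2-SVP in the gas phase, beside a 37.9 kcal/mol reaction energy in electronic energy between the minima at the two ends of the path at ωB97M-V/def2-TZVP//B3LYP-D3(BJ)/def2-SVP in the gas phase. Against the geometry's own level, going from B3LYP-D3(BJ)/def2-SVP to ωB97M-V/def2-TZVP//B3LYP-D3(BJ)/def2-SVP, in electronic energy in the gas phase, moves the barrier, counted from the minimum at the reactant end of the path, by 0.5 kcal/mol, which counts as about the same.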